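`[CH:1]#[N+:3][O-:6].CCS(=O)(=O)[C:7]#[N:5]`

The ring in which the bonds change has five atoms, C1, N3, O6, C7 and N5, and they come from the two molecules of `[CH:1]#[N+:3][O-:6].CCS(=O)(=O)[C:7]#[N:5]>>CCS(=O)(=O)[c:7]1[o:6][n:3][cH:1][n:5]1`. One molecule is a nitrile oxide of three heavy atoms: C1 carries a single hydrogen and a triple bond to N3, and N3, with a formal positive charge, carries O6, with a formal negative charge. The other molecule is ethanesulfonyl cyanide, in which C7 is triple-bonded to N5. C7 stands directly on sulfur, and that sulfur carries two oxygens and an ethyl group, while N5 carries no substituent. Two bonds form between the molecules, C1-N5 at the carbon end of the nitrile oxide and O6-C7 at its oxygen end. The triple bonds C1-N3 and N5-C7 each drop to a double bond. The product holds a new five-membered ring with no formal charges on it: C1 now bears its hydrogen between two nitrogens, and C7 bears the ethylsulfonyl group between a nitrogen and an oxygen.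

We have computed 33 reactions of this reaction's class ourselves and counted them into a card (a summary in numbers, counted over reactions of one class); as drawn, each of them is a 1,3-dipolar cycloaddition of a nitrile oxide to a nitrile; they all pair a nitrile oxide with a nitrile whose cyano group stands on a saturated carbon or an aromatic ring, a cyanoformate ester, a carbamoyl cyanide, a sulfonyl cyanide, or an N,N-disubstituted cyanamide; each holds 8 to 11 non-hydrogen atoms in all. All energies here are electronic, at ωB97M-V/def2-TZVP//B3LYP-D3(BJ)/def2-SVP in the gas phase, and a barrier is measured from the separated molecules. The card's median barrier is 10.7 kcal/mol, and eight of ten of its barriers lie between 8.6 kcal/mol and 14.1 kcal/mol. With each member left out in turn, the median of the others misses its barrier by 1.8 kcal/mol on the mean and comes within two kcal/mol for 61% of them. Left out in its turn, this reaction is given 10.7 kcal/mol. This reaction's own calculation finds a barrier of 12.1 kcal/mol. This barrier lies inside the span in which eight of ten of the card's barriers lie. 1.4 kcal/mol too low: so the estimate came out, a miss smaller than the card's mean error of 1.8 kcal/mol. At the saddle point, for C1-N5 the card's middle eight tenths run from 1.97 Å to 2.09 Å, the card's estimate is 2.03 Å, the calculated length 2.04 Å; for O6-C7 the card's middle eight tenths run from 2.19 Å to 2.51 Å, the card's estimate is 2.29 Å, the calculated length 2.26 Å.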